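A: One bond has to break in `O=[C:1]1[CH:7]=[CH:6][C@H:8]1c1ccoc1>>O=[C:1]=[CH:7]/[CH:6]=[CH:8]/c1ccoc1`, and that is C1-C8; no bond forms between atoms that were unbonded.

B: That opens the ring of four atoms, C1, C7, C6 and C8. What happens to the bonds left in it?

A: C1-C7 rises to a double bond, C6-C8 rises to a double bond, and C7-C6 drops to a single bond. The carbonyl oxygen stays on C1, and the furan ring stays on C8 with its own bonds untouched.

B: What do we call the step?

A: The step drawn here, read from left to right, is an electrocyclic ring opening of a cyclobutenone to a vinylketene.

B: Where do the structures come from?

A: The saddle point and the minima on both sides were optimised at B3LYP-D3(BJ)/def2-SVP in gas phase. Every other level we take up is a single point on those structures.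

B: Then two things are open. How high is the barrier at each level, and how far apart do the levels put it? And does the reaction energy stay on the same side of zero?

A: Start with the geometry's own level. Unless something else is named, an energy here is an electronic energy at B3LYP-D3(BJ)/def2-SVP in the gas phase, and a barrier is counted from the minimum at the reactant end of the path. The ring opening costs a 19.5 kcal/mol barrier in electronic energy above the minimum at the reactant end of the path at B3LYP-D3(BJ)/def2-SVP in the gas phase.

B: And the two ends of the path?

A: The calculation places a reaction energy in electronic energy between the minima at the two ends of the path at B3LYP-D3(BJ)/def2-SVP in the gas phase that comes to -9.4 kcal/mol.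

B: Next comes B3LYP-D3(BJ)/6-31G(d), with another basis set. What stands there for the barrier?

A: The ring opening there costs a 19.9 kcal/mol barrier in electronic energy above the minimum at the reactant end of the path at B3LYP-D3(BJ)/6-31G(d)//B3LYP-D3(BJ)/def2-SVP in the gas phase. The two ends come out with a reaction energy in electronic energy between the minima at the two ends of the path at B3LYP-D3(BJ)/6-31G(d)//B3LYP-D3(BJ)/def2-SVP in the gas phase that comes to -7.6 kcal/mol.

B: And against the geometry's own level?

A: Going from B3LYP-D3(BJ)/def2-SVP to B3LYP-D3(BJ)/6-31G(d)//B3LYP-D3(BJ)/def2-SVP, in electronic energy in the gas phase, moves the barrier, counted from the minimum at the reactant end of the path, by 0.4 kcal/mol, which counts as about the same.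

B: Then comes ωB97X-D/def2-TZVP, with another functional and another basis set. What does the barrier come to?

A: Here the step costs a 24.0 kcal/mol barrier in electronic energy above the minimum at the reactant end of the path at ωB97X-D/def2-TZVP//B3LYP-D3(BJ)/def2-SVP in the gas phase. The two ends of the path carry a reaction energy in electronic energy between the minima at the two ends of the path at ωB97X-D/def2-TZVP//B3LYP-D3(BJ)/def2-SVP in the gas phase that comes to -5.8 kcal/mol.

B: And the shift?

A: Going from B3LYP-D3(BJ)/def2-SVP to ωB97X-D/def2-TZVP//B3LYP-D3(BJ)/def2-SVP, in electronic energy in the gas phase, raises the barrier, counted from the minimum at the reactant end of the path, by 4.5 kcal/mol.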